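Which of the two carbon-sulfur bonds gives way first? Take nothing on trust and begin with the drawing: `C[C:2]1=[CH:1][CH:4]=[C:8](C=O)[CH2:9][S:10](=O)(=O)[CH2:6]1>>C[C:2](/[CH:1]=[CH:4]\[C:8](C=O)=[CH2:9])=[CH2:6].O=[S:10]=O`.

As drawn, from left to right, this step is a cheletropic loss of sulfur dioxide from a 2,7-dihydrothiepine 1,1-dioxide to a hexa-1,3,5-triene whose middle double bond is cis along the chain.

The ring as drawn has seven atoms: S10, C9, C8, C4, C1, C2 and C6. S10 carries two oxygens and is bonded to the methylene carbons C9 and C6. C9 is bonded to C8, which bears the formyl group. C6 is bonded to C2, which bears the methyl group. C9-S10 and C6-S10 break. C9-C8, C2-C6 and C4-C1 rise to double bonds, and C8-C4 and C1-C2 drop to single bonds.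

The two sides of the sulfur are therefore different, and a careful reader has to ask several things. Do the two carbon-sulfur bonds loosen at one pace? Is there a stop on the way to the open chain? And what price does the step carry?

First, is there a genuine saddle point to talk about? The calculation finds a single imaginary frequency of 251i cm-1. Next comes the geometry. The starting ring holds C9-S10 at 1.85 Å at the reactant end of the path and C6-S10 at 1.84 Å. The saddle point shows C9-S10 at 2.53 Å and C6-S10 at 2.15 Å at the transition state.

A distance is one measure; what of the bond orders? Bond orders are Wiberg bond orders in the IAO basis and charges are IAO charges, at B3LYP-D3(BJ)/def2-SVP. The bond order of C6-S10 at the transition state, 0.41, is larger than that of C9-S10, 0.20. C9-S10 has made 73% of its change in bond order at the transition state, and C6-S10 has made 48% of its change in bond order. And the sequence along the whole path? Along the path C9-S10 changes before C6-S10.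

Is there a stop between the two events? Along the path the bonds change in one stage, with a synchronicity of 0.79 at the transition state. Where between ring and open chain does the saddle point lie? The saddle point is late, and on average the two breaking bonds stand at 60% of their change in bond order at the transition state.

Do the charges on the atoms involved move as well? S10 carries a charge of 1.91 e on S10 at the reactant end of the path and then a charge of 1.48 e on S10 at the transition state. C9 has a charge of -0.44 e on C9 at the reactant end of the path and then a charge of -0.28 e on C9 at the transition state.

Only now comes the price. The level here is ωB97M-V/def2-TZVP//B3LYP-D3(BJ)/def2-SVP in the gas phase and the kind of energy free energy (harmonic, 1 atm), save where another is named; a barrier is measured from the minimum at the reactant end of the path. Can a single number be trusted alone? One set of structures, the saddle point and the minima on both sides as optimised at B3LYP-D3(BJ)/def2-SVP, gives a barrier in free energy (harmonic, 1 atm) above the minimum at the reactant end of the path in the gas phase of 17.0 kcal/mol at B3LYP-D3(BJ)/def2-SVP, 19.5 kcal/mol at B3LYP-D3(BJ)/6-31G(d), 25.1 kcal/mol at PBE0-D3(BJ)/def2-SVP, 30.3 kcal/mol at PBE0-D3(BJ)/def2-TZVP and 33.0 kcal/mol at ωB97M-V/def2-TZVP.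

Where does the step end? It ends with a 13.8 kcal/mol reaction energy between the minima at the two ends of the path, in free energy (harmonic, 1 atm) at ωB97M-V/def2-TZVP//B3LYP-D3(BJ)/def2-SVP in the gas phase.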